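Notes to self on the ring closure of `O=Cc1cc(O)no1` to `O=CC12C=C(O)N1O2`, labelled as `O=C[c:4]1o[n:6][c:5](O)[cH:8]1>>O=C[C:4]12O[N:6]1[C:5](O)=[CH:8]2`.

The forecaster thought, on seeing the structures, that this step would trade the stability of a conjugated five-membered ring for a bicyclic skeleton made of small rings. What the drawings show is plain enough. C4 carries the formyl group and sits next to the ring oxygen. N6 sits on the other side of that oxygen. C4-N6 forms across the ring, and no bond breaks. In the product a three-membered ring of carbon, nitrogen and oxygen shares an edge with a four-membered ring. The hydroxyl group stays on C5.

The forecaster reasoned that the cost would come all at once, from giving up the cyclic conjugation and from building two small fused rings. It reasoned that C4 would have to go from trigonal to tetrahedral, and that N6 would have to become pyramidal. The substituents were expected to give no help. The forecaster argued that the formyl group would drop out of conjugation once C4 turned tetrahedral, so that it should add slightly to the cost. The hydroxyl group was expected to matter neither way. From a product expected to lie high above the reactant, the forecaster inferred a saddle point that should look like the product, with the new bond close to its final length. The barrier was expected to sit a little above the reaction energy.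

Now the calculation, item by item. Conventions for the electronic quantities: bond orders are Wiberg bond orders in the IAO basis and charges are IAO charges, at B3LYP-D3(BJ)/def2-SVP. For the path itself, the path has a single stage.

Geometry of the closing bond comes next. The optimised saddle point has C4-N6 measuring 1.88 Å at the transition state, and the finished bicycle has C4-N6 measuring 1.46 Å at the product end of the path. On that distance, the blind forecast of 1.78 Å for C4-N6 at the transition state is 0.10 Å shorter than the calculated value and counts as a hit.

Next question: what do the bonds of the ring look like at that geometry? The new contact shows a C4-N6 bond order of 0.39. Around the ring I note a C4-C8 bond order of 1.08, a C5-C8 bond order of 1.46 and a C5-N6 bond order of 1.10. Put as progress, C4-N6 has made 33% of its change in bond order. Where the saddle point lies along the path: the blind forecast that the transition state would be late does not hold: the saddle point is early.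

Charges on the two joining atoms, reactant beside saddle point. C4 carries a charge of 0.14 e on C4 at the reactant end of the path and a charge of 0.39 e on C4 at the transition state. N6 carries a charge of -0.19 e on N6 at the reactant end of the path and a charge of -0.33 e on N6 at the transition state.

Energies close these notes, and their convention needs stating once: barriers are counted from the minimum at the reactant end of the path; unless something else is named they are given in electronic energy, in the gas phase, at ωB97M-V/def2-TZVP//B3LYP-D3(BJ)/def2-SVP. Between the two minima the computed path has a reaction energy in electronic energy between the minima at the two ends of the path at ωB97M-V/def2-TZVP//B3LYP-D3(BJ)/def2-SVP in the gas phase that comes to 69.1 kcal/mol. The climb to the saddle point comes out as a barrier in electronic energy above the minimum at the reactant end of the path at ωB97M-V/def2-TZVP//B3LYP-D3(BJ)/def2-SVP in the gas phase that comes to 94.7 kcal/mol. At this level, the barrier sits further above the reaction energy than the forecaster expected. The blind forecast of 58.0 kcal/mol for the barrier in electronic energy above the minimum at the reactant end of the path at ωB97M-V/def2-TZVP//B3LYP-D3(BJ)/def2-SVP in the gas phase lies 36.7 kcal/mol under the calculated value.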